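I start with the bonds. The step as drawn: `[CH:4](COc1[c:8]c([C@]2(c3cc(c(OC)c(OC)c3)OC)ON=C(C2)c2ccccc2[N+](=O)[O-])ccc1OC)=[CH2:2]>>c1(ccc([c:8]2c1OC[CH:4][CH2:2]2)[C@@]1(ON=C(C1)c1c(cccc1)[N+]([O-])=O)c1cc(c(c(c1)OC)OC)OC)OC`. C2-C8 forms. C2-C4 turns into a single bond. As drawn, nothing breaks.

Now the neighbours. C8 is the ring carbon with the unpaired electron. One ring carbon beside it carries the quaternary carbon of the five-membered ring with nitrogen and oxygen. The other carries the allyl oxygen. From that oxygen a methylene leads to C4, and C2 is the terminal methylene. The new ring runs through C8, C2, C4, that methylene, the oxygen and the ring carbon bearing it. In the product the unpaired electron sits on C4. The trimethoxyphenyl group stands on the quaternary carbon. The nitrophenyl group stands on the carbon of the carbon-nitrogen double bond. What happens here is a closure of a six-membered ring by an aryl radical on an allyl group.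

Two questions now. How far apart are C2 and C8 in the transition state? How much has C2-C4 changed there? I begin with C2-C4 at 1.32 Å at the path's reactant end. Next I write down C2-C8 at 2.32 Å at the transition state, beside C2-C4 measuring 1.34 Å at the transition state. Then comes C2-C8 at 1.52 Å at the product end of the path, beside C2-C4 measuring 1.49 Å at the path's product end.

Now I turn to the energies. For these, the zero is the minimum at the start of the path, with gas-phase electronic energy. The source of both geometries and energies is OrbMol v2, a neural network potential. How high is the climb? The calculation yields a barrier that comes to 5.9 kcal/mol. Where does the step finish? I write down a reaction energy of -35.7 kcal/mol between the two end minima. A single starting conformer lies behind the barrier. The potential was fitted to ωB97M-V with def2-TZVPD.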